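`COC(=O)[C:6]1=[C:8](c2ccoc2)[N:10](C)[C:7](=[O:1])[C:4]1=[O:5]`

On the left, a furan ring sits on C8, joined through a carbon that has no bond to the furan oxygen; a methyl ester sits on C6; a methyl group sits on N10; and C7 and C4 each carry a carbonyl oxygen, O1 and O5: `COC(=O)[C:6]1=[C:8](c2ccoc2)[N:10](C)[C:7](=[O:1])[C:4]1=[O:5]>>COC(=O)[C:6](/[C:8](c1ccoc1)=[N:10]/C)=[C:4]=[O:5].[C-:7]#[O+:1]`. As drawn, from left to right, this step is a loss of carbon monoxide from a pyrrole-2,3-dione to an imidoylketene. The starting material is one neutral molecule built on a five-membered ring of one nitrogen and four carbons. C7 is bonded to N10 and to C4, and C4 is bonded to C6; the one carbon-carbon double bond of the ring is C6-C8. No hydrogen sits on any ring atom. The product side has two molecules. One is the open-chain imidoylketene, with an imine at C8 and N10 and a ketene end at C6, C4 and O5. The other is carbon monoxide, made of C7 and O1, drawn with a formal negative charge on C7 and a formal positive charge on O1. Two bonds break as drawn, N10-C7 and C7-C4, and C7 departs with O1. No bond forms between atoms that were unbonded on the left. N10-C8 rises to a double bond, C4-C6 rises to a double bond, C6-C8 drops to a single bond, and C7-O1 rises to a triple bond. The two levels differ in how the energy is computed, not in the structures: the geometries are those of B3LYP-D3(BJ)/def2-SVP; each reaction energy is taken between the separate, relaxed molecules of the two sides; the energies are electronic, in the gas phase. This step's reaction energy reads 42.8 kcal/mol at B3LYP-D3(BJ)/def2-SVP and 33.3 kcal/mol at B3LYP-D3(BJ)/def2-TZVP: a shift of -9.5 kcal/mol. Among the 226 steps counted for this class, the median shift is -9.1 kcal/mol and eight of ten fall between -9.6 kcal/mol and -8.5 kcal/mol; this step is among those counted and lies inside that span. On a further step of the class, take 9.1 kcal/mol off its reaction energy at B3LYP-D3(BJ)/def2-SVP to estimate the one at B3LYP-D3(BJ)/def2-TZVP; 0.6 kcal/mol is the margin, that span's farthest reach from its median; the margin tells how well the one level can stand in for the other in this class, not how accurate either is. This step by the rule: 42.8 kcal/mol less 9.1 kcal/mol comes to 33.7 kcal/mol, against 33.3 kcal/mol at B3LYP-D3(BJ)/def2-TZVP, 0.4 kcal/mol away, inside the margin.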